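`[Rh+2:4]<-1<-2<-3<-4(<-[n:2]5c(-c6scc[cH:6]6)cc(nc5S(=O)(=O)C)[C@H]5NC(CC5)=O)([O:5]C(=[O:3])C)<-[cH]5[cH-]1[cH]4[cH]2[cH]35`

On both sides of this step the pyrimidine stays on the metal through N2, and the methylsulfonyl group and the lactam ring ride along untouched: `[Rh+2:4]<-1<-2<-3<-4(<-[n:2]5c(-c6scc[cH:6]6)cc(nc5S(=O)(=O)C)[C@H]5NC(CC5)=O)([O:5]C(=[O:3])C)<-[cH]5[cH-]1[cH]4[cH]2[cH]35>>[Rh+2:4]<-1<-2<-3<-4<-5(<-[cH]6[cH]4[cH-]1[cH]3[cH]26)([c:6]1ccsc1-c1[n:2]5c(nc([C@@H]2CCC(N2)=O)c1)S(=O)(=O)C)<-[O:5]=C(C)[OH:3]`

The step is a carbon-hydrogen cleavage at rhodium in which a bound carboxylate takes the hydrogen. At the start Rh4 carries cyclopentadienyl and acetate. O5 is the acetate oxygen attached to Rh4, O3 is the other oxygen of that acetate, and H6 sits on the thiophene ring at C6, beside the carbon that carries the pyrimidine. As drawn, Rh4-C6 and H6-O3 form, and C6-H6 breaks. At the start C6 is within reach of Rh4, a contact that is not drawn. At the end a new ring runs through Rh4, C6, the neighbouring thiophene carbon, the pyrimidine carbon and N2, and acetic acid sits on the metal through O5. The energies and coordinates stem from OrbMol v2, which is a neural network potential. The whole is a cation with one charge, treated without a counterion.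

A blind forecaster had the kind of step, the drawing and a short note on the start, and no number. It took the bare cyclopentadienyl rhodium cation to be quite electrophilic, less crowded and less electron-rich than a permethylated analogue, and it judged N2 a weak donor, the pyrimidine being depleted by the methylsulfonyl group, which left the metal hungrier for the thiophene carbon C6. It saw the start as already prepared, with acetate held through O5, O3 aimed at H6 and C6 touching the metal, so the barrier had to be mainly the cost of carrying H6 across to O3. It thought the electron-rich thiophene carbon helped by stabilising positive charge as it built up at C6, while the thiophene ring, splaying its substituents outward, slightly strained the new metallacycle, and it settled on a modest barrier. It pictured a fairly central saddle point with the metal-carbon bond well advanced and H6 somewhat nearer to O3 than a midpoint. For the end it weighed a strong metal-aryl bond and a new oxygen-hydrogen bond against the loss of anionic acetate, with acetic acid still held through its carbonyl oxygen, and it forecast a step near thermoneutral, slightly downhill.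

Now the calculation. OrbMol v2 aims to copy ωB97M-V/def2-TZVPD; a small network taught at this level on similar steps corrected its electronic energies. Electronic energies contain no zero-point energy, and a hydrogen moves in this step. The barrier counts from the form with a free carboxylate arm, not from the chelate. The measure is gas-phase electronic energy, from the first minimum. The step has to cross a barrier that comes to 8.1 kcal/mol. The barrier belongs to a single initial conformer. The guess for the barrier, 11.0 kcal/mol, came out 2.9 kcal/mol too high. Counted from the start, the final form is 13.7 kcal/mol lower. The end form faces a barrier of 21.8 kcal/mol for the way back. The guess for the end minus the start, -2.0 kcal/mol, came out 11.7 kcal/mol too high.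

Follow the hydrogen first. At the start C6-H6 is 1.08 Å, at the saddle point 1.26 Å. On C6-H6 at the saddle the forecaster named 1.34 Å, which is 0.08 Å too long. At the saddle point H6-O3 is 1.40 Å, at the end 0.98 Å. The guess that H6 would lie nearer to O3 at the saddle point did not hold, as it is still nearer to C6. The angle C6-H6-O3 is 166° in the transition structure. Then take the metal and the carbon it gains. At the saddle point Rh4-C6 reads 2.22 Å; it is 2.54 Å at the start and 2.02 Å at the end. For Rh4-C6 at the saddle point the guess came to 2.19 Å, 0.03 Å too short. Last come the atoms that stay on Rh4. At the saddle point Rh4-N2 measures 2.16 Å; it is 2.13 Å at the start and 2.18 Å at the end. At the transition state Rh4-O5 comes to 2.06 Å; it is 2.03 Å at the start and 2.14 Å at the end. At the transition state the angle N2-Rh4-C6 is 79°, at the end 78°. The angle O5-Rh4-C6 measures 98° in the transition state.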